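`CC/[N:6]=[C:9](\C(C)C)[N:4](C)[C:5](C)=O`

An isopropyl group sits on C9, the central carbon of the amidine, in `CC/[N:6]=[C:9](\C(C)C)[N:4](C)[C:5](C)=O>>CC[N:6](/[C:9](C(C)C)=[N:4]/C)[C:5](C)=O`. The step drawn here, read from left to right, is a 1,3-shift of an acyl group between the two nitrogens of an amidine.

What does each nitrogen carry in the reactant? N4 is joined to C9 by a single bond and carries a methyl group and an acetyl group, whose carbonyl carbon is C5. N6 is joined to C9 by a double bond and carries an ethyl group. Neither nitrogen bears a hydrogen, and C9 bears none either: its three neighbours are N4, N6 and the branching carbon of the isopropyl group.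

What sits on the carbon that changes partners? C5 bears a methyl group and a carbonyl oxygen, and these stay on C5 on both sides of the arrow. Its remaining bond in the reactant runs to N4. N6 is two bonds from N4, through C9, so C5 starts three bonds from N6 and ends up on it.

Which bonds change, and between which atoms? C5-N4 breaks and C5-N6 forms. N4-C9 rises to a double bond, and C9-N6 drops to a single bond. The ethyl group, the methyl group on N4 and the isopropyl group keep their places on their atoms.

What is new in the product, `CC[N:6]([C:5](C)=O)/[C:9](=[N:4]/C)C(C)C`? N6 now bears the acetyl group next to its ethyl group, and N4 bears its methyl group and the new double bond to C9.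

On geometries from B3LYP-D3(BJ)/def2-SVP throughout: electronic energies in the gas phase, with barriers from the reactant at its lowest located minimum. At M06-2X/def2-TZVP this step's barrier is 31.4 kcal/mol, at ωB97M-V/def2-TZVP 29.8 kcal/mol: a move by -1.6 kcal/mol. For that change the class's median is -1.8 kcal/mol over 30 steps computed alike; eight of ten lie between -2.0 kcal/mol and -1.3 kcal/mol; this step lies inside that span. Add the class's median to a barrier at M06-2X/def2-TZVP: in eight of ten or more of these steps the sum lay within 0.5 kcal/mol of the barrier at ωB97M-V/def2-TZVP; on a next step of the class allow for as much. On this step itself 31.4 kcal/mol with the median added gives 29.6 kcal/mol, 0.2 kcal/mol from the 29.8 kcal/mol at ωB97M-V/def2-TZVP: within that allowance.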